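`O=C1C[N:3]=[CH:9]O1`

A: Start with the bonds. N3-H9 forms and C9-H9 breaks. The reactant is `O=C1C[N:3]=[CH:9]O1`, a five-membered ring in which N3 is drawn doubly bonded to C9, and C9 carries H9 and sits next to the ring oxygen.

B: And the product?

A: `O=C1C[NH:3][C-:9]=[O+]1`. The former H9 now sits on N3, and C9 is drawn with a negative formal charge and a double bond to a positively charged ring oxygen. In the drawing, N3-C9 drops to a single bond.

B: So H9 moves from one atom to its direct neighbour. Which atoms take part at the saddle point?

A: N3, C9 and H9, a ring of three atoms.

B: Then my questions. How high is the barrier? Where on the path does the transition state lie? And do the two bonds to H9 change in one stage?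

A: Two conventions to begin with. For the bonding, bond orders are Wiberg bond orders in the IAO basis and charges are IAO charges. For the energies, barriers are counted from the minimum at the reactant end of the path; unless something else is named they are given in electronic energy, in the gas phase, at B3LYP-D3(BJ)/def2-SVP.

B: Good. Begin near the reactant end and look at H9 between its two partners.

A: There, 9% into the stretch of the path in which the bonds change, the electronic energy at B3LYP-D3(BJ)/def2-SVP in the gas phase stands at 56.8 kcal/mol above the minimum at the reactant end of the path; N3-H9 is 1.58 Å long (bond order 0.08), C9-H9 is 1.15 Å long (0.83).

B: Now the top. Where does it sit?

A: By the computed path, the transition state lies at 45% of the stretch of the path in which the bonds change. Seen through the bonds, judged by how far the bond changes have come, the transition state is central.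

B: What do the two distances to H9 look like at that place?

A: At the top, 45% into the stretch of the path in which the bonds change, the electronic energy at B3LYP-D3(BJ)/def2-SVP in the gas phase stands at 75.5 kcal/mol above the minimum at the reactant end of the path; N3-H9 is 1.28 Å long (bond order 0.40), C9-H9 is 1.29 Å long (0.48).

B: And the progress of the two bonds there?

A: In the calculation, at the transition state, C9-H9 and N3-H9 are about equally far along. Each bond also has its own midpoint: C9-H9 is half changed at 46% of the stretch of the path in which the bonds change, and N3-H9 is half changed at 49% of that stretch.

B: Is there any pause along the way?

A: As to the shape, the path runs in one stage.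

B: Then the height, stated as a barrier.

A: The path's own level yields a 75.5 kcal/mol barrier in electronic energy above the minimum at the reactant end of the path at B3LYP-D3(BJ)/def2-SVP in the gas phase.

B: Is there a second level on the same geometries?

A: Yes, the single-point energies come out as a 73.6 kcal/mol barrier in electronic energy above the minimum at the reactant end of the path at ωB97M-V/def2-TZVP//B3LYP-D3(BJ)/def2-SVP in the gas phase.

B: Finish at the product end. Look again at H9, now with N3 as its partner, and at the energy of the structure with the charged C9.

A: Close to the end, 92% into the stretch of the path in which the bonds change, the electronic energy at B3LYP-D3(BJ)/def2-SVP in the gas phase stands at 52.4 kcal/mol above the minimum at the reactant end of the path; N3-H9 is 1.05 Å long (bond order 0.82), C9-H9 is 1.65 Å long (0.06).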